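`[RhH2+:4]<-1(<-[P:6](C)(C)C)(<-[OH]C)(<-[CH2:5]=[CH:3]1[C@@](C)(O)C[C@H](O)/C=C(/CC(=O)C=C(C)C)C)<-[P:1](C)(C)C`

We begin with what stays put on both sides of the step: the phosphine ligands, the methanol, the unnamed hydride on Rh4, and the whole side chain beyond C3, with its tertiary alcohol on the carbon next to C3, its secondary alcohol further along, its internal alkene, and its enone at the far end. Here is the step: `[RhH2+:4]<-1(<-[P:6](C)(C)C)(<-[OH]C)(<-[CH2:5]=[CH:3]1[C@@](C)(O)C[C@H](O)/C=C(/CC(=O)C=C(C)C)C)<-[P:1](C)(C)C>>[RhH+:4](<-[P:6](C)(C)C)([C@@H:3]([CH3:5])[C@@](O)(C[C@H](O)/C=C(\C)CC(C=C(C)C)=O)C)(<-[P:1](C)(C)C)<-[OH]C`. The step is a hydride shift from a cationic rhodium dihydride to the end carbon of a bound alkene. Going around the metal at the start, we find H4 on Rh4 and the vinyl carbons C3 and C5 held side-on. In the starting complex Rh4 holds two trimethylphosphine ligands and methanol. Behind the energies and coordinates stands a neural network potential named OrbMol v2. Few atoms take part: H4 travels, C5 receives it and becomes a methyl carbon, and C3 stays on Rh4 as an alkyl carbon. C5-H4 forms while Rh4-H4 and Rh4-C5 turn into an agostic contact.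

The drawing leaves us some questions. Does the alkene have to turn before H4 can reach C5? The alkene starts lined up with the bond from Rh4 to H4, so no turn is in the barrier. Does H4 part from the metal altogether once it sits on C5? At the end H4 and C5 are held by Rh4 in an agostic contact, which the drawing does not show. What charge does the whole complex carry, and does anything sit beside it? The complex is a singly charged cation, taken without a counterion.

Now we walk the shape, following H4 first. Rh4-H4 runs from 1.57 Å at the outset to 1.62 Å at the top and to 1.87 Å at the finish. Rh4-C5 is 2.24 Å at the top, against 2.28 Å at the outset and 2.33 Å at the finish. The angle Rh4-H4-C5 goes from 73° at the outset to about 90° at the top and to 97° at the finish. C5-H4 is 1.18 Å at the finish. No length is given for C5-H4 in the transition state, where the method is less sure. Next we look at the old alkene carbons. C3-C5 reads 1.42 Å at the top, against 1.37 Å at the outset and 1.50 Å at the finish. Rh4-C3 is 2.16 Å at the top and 2.06 Å at the finish. Then we check the phosphines on the metal. Rh4-P1 runs from 2.40 Å at the outset to 2.34 Å at the top and to 2.24 Å at the finish. At the top Rh4-P6 reads 2.31 Å; it is 2.27 Å at the outset and 2.38 Å at the finish.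

We turn to the energies. OrbMol v2 imitates ωB97M-V/def2-TZVPD; a small network taught at this level on like steps corrected its electronic energies. The electronic energies include no zero-point energy, and a hydrogen moves in this step. Gas-phase electronic energy is meant, counted from the starting minimum. The path passes through a saddle point 3.0 kcal/mol above the start. A single starting conformer stands behind the barrier. The second minimum sits 3.3 kcal/mol below the first. One barrier of the step, forward or back, is near the error of the method. We mark the edges of this picture on the board. Forms with the ligands rearranged were not computed. The other steps of the cycle were left out.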